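Exam question: for the step `O=[S@:9](c1ccncc1)[O:7][CH2:3][C:2](Cl)=[CH2:5]>>O=[S:9](c1ccncc1)([CH2:5][C:2](Cl)=[CH2:3])=[O:7]`, how high is the barrier at each level of theory available, and how far do the levels differ?

The bond C5-S9 has to form and the bond C3-O7 has to break. As drawn, from left to right, this step is a [2,3] rearrangement of an allyl sulfinate to an allyl sulfone. In the reactant, S9 carries the pyridine ring, a terminal oxygen and O7. O7 is bonded to the methylene carbon C3, and C2, which bears the chlorine, joins C3 to the methylene end C5. In the product, S9 keeps the ring and both oxygens and is bonded to C5. The drawing also asks for three changes of bond order: C2-C3 rises to a double bond, C5-C2 drops to a single bond and O7-S9 rises to a double bond. At the saddle point the reacting atoms C5, C2, C3, O7 and S9 form a ring of five atoms.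

That saddle point and the minima on both sides were optimised at B3LYP-D3(BJ)/def2-SVP in the gas phase. Each other level is a single point on those geometries. How high is the saddle point at the geometry's own level? What do the two other levels give? What reaction energy belongs to each?

Unless something else is named, barriers are counted from the reactant at its lowest located minimum and given in electronic energy, in the gas phase, at B3LYP-D3(BJ)/def2-SVP. The calculation gives a 36.2 kcal/mol barrier in electronic energy above the reactant at its lowest located minimum at B3LYP-D3(BJ)/def2-SVP in the gas phase. The first single-point level keeps the functional of the optimisation and takes another basis set, and it yields a 29.6 kcal/mol barrier in electronic energy above the reactant at its lowest located minimum at B3LYP-D3(BJ)/def2-TZVP//B3LYP-D3(BJ)/def2-SVP in the gas phase. The second single-point level takes another functional on that basis set, and for it the step has a 36.1 kcal/mol barrier in electronic energy above the reactant at its lowest located minimum at ωB97X-D/def2-TZVP//B3LYP-D3(BJ)/def2-SVP in the gas phase.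

Now the two end points of the step. The geometry's own level has a 4.4 kcal/mol reaction energy in electronic energy between the reactant and the product, each at its lowest located minimum at B3LYP-D3(BJ)/def2-SVP in the gas phase. The first single-point level has a -9.9 kcal/mol reaction energy in electronic energy between the reactant and the product, each at its lowest located minimum at B3LYP-D3(BJ)/def2-TZVP//B3LYP-D3(BJ)/def2-SVP in the gas phase. The second single-point level has a -11.5 kcal/mol reaction energy in electronic energy between the reactant and the product, each at its lowest located minimum at ωB97X-D/def2-TZVP//B3LYP-D3(BJ)/def2-SVP in the gas phase.

How far does each barrier stand from the reference? With B3LYP-D3(BJ)/def2-SVP as the reference, B3LYP-D3(BJ)/def2-TZVP//B3LYP-D3(BJ)/def2-SVP gives a barrier, counted from the reactant at its lowest located minimum, that is 6.6 kcal/mol lower, in electronic energy in the gas phase. For the remaining level, with B3LYP-D3(BJ)/def2-SVP as the reference, ωB97X-D/def2-TZVP//B3LYP-D3(BJ)/def2-SVP moves the barrier, counted from the reactant at its lowest located minimum, by no more than 0.1 kcal/mol, in electronic energy in the gas phase: the two values count as about the same.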